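`CC[C:7](C)=[N+:8]=[N-:4].c1cc(C[C:2]#[CH:6])co1`

Let us look at what we have on the board. C7 is the diazo carbon and bears a methyl and an ethyl group. N8 sits next to it, and N4 is the terminal nitrogen. On the other partner, C6 is the alkyne end that carries hydrogen, while C2 carries a methylene group linked to a furan ring. Here is the step as drawn: `CC[C:7](C)=[N+:8]=[N-:4].c1cc(C[C:2]#[CH:6])co1>>CC[C@@:7]1(C)[N:8]=[N:4][CH:6]=[C:2]1Cc1ccoc1`. The step drawn here, read from left to right, is a 1,3-dipolar cycloaddition of a diazo compound to an alkyne. Two bonds form, C7-C2 and N4-C6, and a five-membered ring closes with C7 as its quaternary carbon.

What might we say from the structures alone? The forecaster reasoned that the two alkyl groups on C7 would make that carbon more nucleophilic and lower the barrier. It argued that joining C7 to the substituted carbon C2 should raise the transition state somewhat. The forecaster judged the furan ring a mild inductive perturbation. The forecaster weighed the electronic gain against that penalty to guess the barrier. The forecaster reasoned that trading two pi bonds for two sigma bonds would be strongly exothermic. It expected the lost delocalisation of the dipole and the quaternary ring carbon to temper that somewhat.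

Before any energy goes on the board, we fix our terms: here the level is ωB97M-V/def2-TZVP//B3LYP-D3(BJ)/def2-SVP in the gas phase, energies are told in electronic energy and a barrier is measured from the separated molecules, save where something else is named. For the saddle point, the calculation gives a barrier that comes to 11.7 kcal/mol in electronic energy above the separated molecules at ωB97M-V/def2-TZVP//B3LYP-D3(BJ)/def2-SVP in the gas phase. On its height, the blind forecast of 18.0 kcal/mol for the barrier in electronic energy above the separated molecules at ωB97M-V/def2-TZVP//B3LYP-D3(BJ)/def2-SVP in the gas phase was 6.3 kcal/mol too high.

Now we keep the zero and change the kind of energy. Next in line stands a barrier that comes to 12.9 kcal/mol in electronic energy with zero-point energy above the separated molecules at ωB97M-V/def2-TZVP//B3LYP-D3(BJ)/def2-SVP in the gas phase. Enthalpy brings a barrier that comes to 12.3 kcal/mol in enthalpy above the separated molecules at ωB97M-V/def2-TZVP//B3LYP-D3(BJ)/def2-SVP in the gas phase. With free energy we reach a barrier that comes to 26.8 kcal/mol in free energy (harmonic, 1 atm) above the separated molecules at ωB97M-V/def2-TZVP//B3LYP-D3(BJ)/def2-SVP in the gas phase. Treating the low modes after Grimme gives a barrier that comes to 27.1 kcal/mol in free energy (low modes after Grimme, 1 atm) above the separated molecules at ωB97M-V/def2-TZVP//B3LYP-D3(BJ)/def2-SVP in the gas phase.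

The standard state of a free energy for dissolved molecules is a reference concentration on the molar scale, at which every species is counted. On that state the harmonic treatment has a barrier that comes to 24.9 kcal/mol in free energy (harmonic, 1 M) above the separated molecules at ωB97M-V/def2-TZVP//B3LYP-D3(BJ)/def2-SVP in the gas phase. The Grimme treatment has a barrier that comes to 25.2 kcal/mol in free energy (low modes after Grimme, 1 M) above the separated molecules at ωB97M-V/def2-TZVP//B3LYP-D3(BJ)/def2-SVP in the gas phase.

Now we move the zero to the complex of the two partners. From there we read a barrier that comes to 18.0 kcal/mol in electronic energy above the complex of the two partners at ωB97M-V/def2-TZVP//B3LYP-D3(BJ)/def2-SVP in the gas phase. Free energy on that count gives a barrier that comes to 21.1 kcal/mol in free energy (harmonic, 1 atm) above the complex of the two partners at ωB97M-V/def2-TZVP//B3LYP-D3(BJ)/def2-SVP in the gas phase. We should also size the gap between the two zeros. Counted from the complex of the two partners the barrier in electronic energy at B3LYP-D3(BJ)/def2-SVP in the gas phase is 8.0 kcal/mol higher than counted from the separated molecules. The depth of the complex is no sharp number here: in a double-zeta basis close partners borrow each other's basis functions, and that lowers both the complex and the transition state by a few kcal/mol against the separated molecules.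

That leaves the other end of the path. The path ends with a -55.1 kcal/mol reaction energy in electronic energy between the minima at the two ends of the path at ωB97M-V/def2-TZVP//B3LYP-D3(BJ)/def2-SVP in the gas phase. The geometry level has a -50.8 kcal/mol reaction energy in electronic energy between the minima at the two ends of the path at B3LYP-D3(BJ)/def2-SVP in the gas phase. The separated molecules give a -62.0 kcal/mol reaction energy in electronic energy between the separate, relaxed molecules of the two sides at ωB97M-V/def2-TZVP//B3LYP-D3(BJ)/def2-SVP in the gas phase. The blind forecast of -41.0 kcal/mol for the reaction energy in electronic energy between the separate, relaxed molecules of the two sides at ωB97M-V/def2-TZVP//B3LYP-D3(BJ)/def2-SVP in the gas phase was 21.0 kcal/mol too high.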